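Groups on and next to the reacting atoms, straight off the drawing: `COC(=O)[C:6]#[N+:2][O-:9].O=S(=O)(c1ccc(Cl)cc1)[C:7]#[N:1]>>COC(=O)[c:6]1[n:2][o:9][c:7](S(=O)(=O)c2ccc(Cl)cc2)[n:1]1`. As drawn, from left to right, this step is a 1,3-dipolar cycloaddition of a nitrile oxide to a cyano group. In the nitrile oxide, C6 carries a methyl ester through the ester's carbonyl carbon. C6 is triple-bonded to N2, which has the formal positive charge, and N2 is bonded to O9, which has the formal negative charge. In the second molecule, C7 is triple-bonded to N1 and singly bonded to the sulfur of a sulfonyl group, and that sulfur also bears a para-chlorophenyl ring. N1 is the terminal atom of the cyano group. The ends pair up across the two molecules, C6 with N1 and O9 with C7. Two bonds form: C6-N1 and O9-C7. C6-N2 drops to a double bond, and N1-C7 drops to a double bond. In the calculation, the reacting atoms C6, N2, O9, C7 and N1 form a ring of five atoms at the saddle point. The product has a new five-membered ring holding one oxygen and two nitrogens, and the formal charges on N2 and O9 are gone. C6 now bears the ester and is bonded to N1 and N2, while C7 bears the sulfonyl group and is bonded to O9 and N1. The geometries come from B3LYP-D3(BJ)/def2-SVP; the barriers, electronic energies in the gas phase, count from the separated molecules. At M06-2X/def2-TZVP this step's barrier is 14.7 kcal/mol, at ωB97M-V/def2-TZVP 11.5 kcal/mol: a move by -3.2 kcal/mol. Computed alike, 67 steps of its class show a median move of -2.9 kcal/mol; eight of ten are found in the span from -3.3 kcal/mol to -2.3 kcal/mol: this step lies inside that span. For a next step computed alike, put the ωB97M-V/def2-TZVP barrier at the M06-2X/def2-TZVP barrier plus the class's median, allowance 0.6 kcal/mol: eight of ten or more of the steps counted came within the allowance. With no median added, this step's two barriers, 14.7 kcal/mol and 11.5 kcal/mol, are 3.2 kcal/mol apart; with the median added the sum reads 11.8 kcal/mol and misses by 0.3 kcal/mol: within the allowance. This step does not belong to the 67 steps counted.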